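`CCOc1cc[n:6]cc1.C/C=C/[CH2:3][Cl:9]`

Nothing here is taken on trust, so start with what is drawn. N6 is the ring nitrogen of `CCOc1ccncc1`, and an ethoxy group stands on the ring carbon opposite it. C3 is the methylene carbon of `C/C=C/[CH2:3][Cl:9]`; it carries Cl9 and stands next to a carbon-carbon double bond. The reaction as drawn is `CCOc1cc[n:6]cc1.C/C=C/[CH2:3][Cl:9]>>C/C=C/[CH2:3][n+:6]1ccc(OCC)cc1.[Cl-:9]`. The step drawn here, read from left to right, is a Menshutkin-type alkylation of an azine at nitrogen by an alkyl halide. One bond forms, N6-C3, and one breaks, C3-Cl9.

From these structures one would expect the ethoxy group to make N6 a stronger nucleophile, and the double bond should stabilise the charge that develops at C3. The forecaster reasoned that chloride would be a decent leaving group. The forecaster argued that the polar medium would stabilise the separating charges. The forecaster concluded that these features would keep the barrier down. The forecaster pictured a single concerted displacement through one transition state. It judged that no intermediate cation or ion pair would form. It expected a central transition state. It also expected C3-Cl9 to change ahead of N6-C3.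

What yardstick is in use? The level is B3LYP-D3(BJ)/ma-def2-SVP (with p functions on hydrogen) in a conductor-like polarizable continuum model of acetonitrile and the energies are given in electronic energy, unless something else is named; a barrier is counted from the complex of the two partners; the geometries were optimised in that medium too, and bond orders are Wiberg bond orders in the IAO basis.

Where do N6 and C3 stand at the opening of the stretch? 1% into the stretch of the path in which the bonds change, the electronic energy at B3LYP-D3(BJ)/ma-def2-SVP (with p functions on hydrogen) in a conductor-like polarizable continuum model of acetonitrile stands at 2.8 kcal/mol above the complex of the two partners; N6-C3 is 2.76 Å long (bond order 0.03), C3-Cl9 is 1.94 Å long (0.83).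

Where on the path does the transition state lie? The transition state comes at 36% of the stretch of the path in which the bonds change.

How high is the barrier? The calculation gives a barrier in electronic energy above the complex of the two partners at ωB97M-V/def2-TZVP//B3LYP-D3(BJ)/ma-def2-SVP (with p functions on hydrogen) in a conductor-like polarizable continuum model of acetonitrile that comes to 16.9 kcal/mol. Beside it stands a barrier in electronic energy above the complex of the two partners at B3LYP-D3(BJ)/ma-def2-SVP (with p functions on hydrogen) in a conductor-like polarizable continuum model of acetonitrile that comes to 8.3 kcal/mol. The blind forecast of 21.0 kcal/mol for the barrier in electronic energy above the complex of the two partners at B3LYP-D3(BJ)/ma-def2-SVP (with p functions on hydrogen) in a conductor-like polarizable continuum model of acetonitrile came out 12.7 kcal/mol too high.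

And what do the bond orders say of that position? The blind forecast that the transition state would be central does not hold: the two forming and breaking bonds have made 37% of their change in bond order at the transition state, on average: by that measure (under 40% early, over 60% late) it is early; where it lies on the way, in per cent of the stretch, is another measure.

Which of the two bonds moves ahead along the path? The blind forecast that C3-Cl9 would change before N6-C3 along the path holds: along the path N6-C3 lags behind C3-Cl9.

Where does each bond pass the midpoint of its change? C3-Cl9 reaches half of its change at 33% of the stretch of the path in which the bonds change, and N6-C3 reaches half of its change at 64% of that stretch.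

How many stages does the path count? The blind forecast that the path would run in one stage holds: the path has a single stage.

What do N6-C3 and C3-Cl9 look like at the close of the stretch? 100% into the stretch of the path in which the bonds change, the electronic energy at B3LYP-D3(BJ)/ma-def2-SVP (with p functions on hydrogen) in a conductor-like polarizable continuum model of acetonitrile stands at 14.4 kcal/mol below the complex of the two partners; N6-C3 is 1.63 Å long (bond order 0.83), C3-Cl9 is 3.12 Å long (0.02).

The point at 100% of that stretch is not the path's end: its energy stands 12.3 kcal/mol above the minimum at the product end of the path. The whole step has a reaction energy of -26.7 kcal/mol in electronic energy between the minima at the two ends of the path at B3LYP-D3(BJ)/ma-def2-SVP (with p functions on hydrogen) in a conductor-like polarizable continuum model of acetonitrile. With the geometries unchanged, a better level, ωB97M-V/def2-TZVP, gives this step a reaction energy of -19.3 kcal/mol.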